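How high is the barrier of this step, and what exactly does that number count?

Begin with the bonds in `COC(=O)[C:8](C#N)=[N+:9]=[N-:1].COC[CH:4]=[S:2]>>COC[C@@H:4]1[N:1]=[N:9][C@:8](C#N)(C(=O)OC)[S:2]1`. C8-S2 forms and N1-C4 forms, and those are the two new bonds. C8-N9 drops to a single bond, and S2-C4 drops to a single bond. N9 and N1 stay joined, so a ring of five atoms closes: C4, N1, N9, C8 and S2. C8 keeps its ester group and its cyano group, and C4 keeps its hydrogen and its methoxymethyl group. As drawn, from left to right, this step is a 1,3-dipolar cycloaddition of a diazo compound to a thiocarbonyl group.

The word "barrier" now needs three questions answered. From which point on the path is the climb counted? What happens to the number when the same geometries are taken to other levels of theory? And what does a surrounding continuum do to it? Let us take them one at a time, beginning with the convention. Here the level is ωB97M-V/def2-TZVP//B3LYP-D3(BJ)/def2-SVP in the gas phase, energies are told in electronic energy and a barrier is measured from the separated molecules, save where something else is named. On that footing, the step carries a 12.5 kcal/mol barrier above the separated molecules, in electronic energy at ωB97M-V/def2-TZVP//B3LYP-D3(BJ)/def2-SVP in the gas phase.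

Now the starting point. Two separated molecules are one zero. The minimum at the reactant end of the path is another: the complex of the two partners, a starting point of its own. The same saddle point carries a 20.1 kcal/mol barrier above the complex of the two partners, in electronic energy at ωB97M-V/def2-TZVP//B3LYP-D3(BJ)/def2-SVP in the gas phase. Both counts are correct, and they describe one structure. How far apart do the two zeros lie for the method that built the geometry? Counted from the complex of the two partners the barrier in electronic energy at B3LYP-D3(BJ)/def2-SVP in the gas phase is 10.9 kcal/mol higher than counted from the separated molecules. One caution: in a basis of this size each partner borrows the other's basis functions once the two are close, which lowers the complex and the transition state by a few kcal/mol against the separated molecules (basis-set superposition).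

Now the second question, with the zero back at the separated molecules. The structures stay fixed and only the energy method changes. Level after level on the same structures (the saddle point and the minima on both sides, from B3LYP-D3(BJ)/def2-SVP), the barrier in electronic energy above the separated molecules in the gas phase reads 6.6 kcal/mol at B3LYP-D3(BJ)/def2-SVP, 5.9 kcal/mol at PBE0-D3(BJ)/def2-SVP, 12.0 kcal/mol at ωB97X-D/def2-SVP and 12.5 kcal/mol at ωB97M-V/def2-TZVP. Take the second value in that row against the first. In electronic energy in the gas phase, the change from B3LYP-D3(BJ)/def2-SVP to PBE0-D3(BJ)/def2-SVP//B3LYP-D3(BJ)/def2-SVP moves the barrier, counted from the separated molecules, by 0.7 kcal/mol: the two values count as about the same. Now take the third value against the first. In electronic energy in the gas phase, the change from B3LYP-D3(BJ)/def2-SVP to ωB97X-D/def2-SVP//B3LYP-D3(BJ)/def2-SVP raises the barrier, counted from the separated molecules, by 5.4 kcal/mol.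

The third question brings in a continuum around the molecules, with one solvent under two models. Going from the gas phase to a conductor-like polarizable continuum model of toluene at B3LYP-D3(BJ)/def2-SVP, in electronic energy, raises the barrier, counted from the separated molecules, by 1.6 kcal/mol. The other model of that solvent comes next. Going from the gas phase to the SMD (solvation model based on density) continuum model of toluene at B3LYP-D3(BJ)/def2-SVP, in electronic energy, raises the barrier, counted from the separated molecules, by 1.3 kcal/mol. Then comes a second solvent, again under two models. Going from the gas phase to a conductor-like polarizable continuum model of acetonitrile at B3LYP-D3(BJ)/def2-SVP, in electronic energy, raises the barrier, counted from the separated molecules, by 3.0 kcal/mol. Its other model completes the set. Going from the gas phase to the SMD (solvation model based on density) continuum model of acetonitrile at B3LYP-D3(BJ)/def2-SVP, in electronic energy, raises the barrier, counted from the separated molecules, by 2.3 kcal/mol.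

Last, where does the step lead? Both ends of the path are minima. The step has a -11.0 kcal/mol reaction energy between the minima at the two ends of the path, in electronic energy at B3LYP-D3(BJ)/def2-SVP in the gas phase. The step also has a -17.7 kcal/mol reaction energy between the minima at the two ends of the path, in electronic energy at ωB97M-V/def2-TZVP//B3LYP-D3(BJ)/def2-SVP in the gas phase.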